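Two bonds have to break in `CC(=O)[C:6]1=[C:5](C)[CH2:1][S@@:7](=O)[O:9][CH2:8]1>>CC(=O)[C:6]([C:5](C)=[CH2:1])=[CH2:8].O=[S:7]=[O:9]`: C1-S7 and C8-O9. The reactant is a ring of six atoms, C1, S7, O9, C8, C6 and C5, with an acetyl group on C6, a methyl group on C5 and a second oxygen on S7. In the same step, C5-C6 drops to a single bond, C1-C5 rises to a double bond, C6-C8 rises to a double bond and O9-S7 rises to a double bond. On the product side C1, C5, C6 and C8 form an open chain, and S7 leaves with both its oxygens.

The step drawn here, read from left to right, is a retro-hetero-Diels-Alder loss of sulfur dioxide from a sultine to a diene.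

At the saddle point the reacting atoms form a ring of six atoms, and its shape is exo. This saddle point and the minima on both sides were optimised at B3LYP-D3(BJ)/def2-SVP. Every other level named here is a single point on those geometries. What barrier does each level give, what reaction energy goes with it, and how far does each barrier lie from the value at the geometry's own level?

Start with the barrier. Energies are given in electronic energy at B3LYP-D3(BJ)/def2-SVP in the gas phase and a barrier is counted from the reactant at its lowest located minimum, unless something else is named. The calculation finds a 19.3 kcal/mol barrier above the reactant at its lowest located minimum, in electronic energy at B3LYP-D3(BJ)/def2-SVP in the gas phase.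

What does B3LYP/def2-SVP give on the same geometries? On those geometries the step has a 19.5 kcal/mol barrier above the reactant at its lowest located minimum, in electronic energy at B3LYP/def2-SVP//B3LYP-D3(BJ)/def2-SVP in the gas phase.

And B3LYP-D3(BJ)/6-31G(d), with another basis set? Here the step has an 18.4 kcal/mol barrier above the reactant at its lowest located minimum, in electronic energy at B3LYP-D3(BJ)/6-31G(d)//B3LYP-D3(BJ)/def2-SVP in the gas phase.

What of B3LYP-D3(BJ)/def2-TZVP? On the same geometries the step shows a 14.4 kcal/mol barrier above the reactant at its lowest located minimum, in electronic energy at B3LYP-D3(BJ)/def2-TZVP//B3LYP-D3(BJ)/def2-SVP in the gas phase.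

Which barriers do PBE0-D3(BJ)/def2-TZVP and ωB97X-D/def2-TZVP give? The first of the two yields a 21.0 kcal/mol barrier above the reactant at its lowest located minimum, in electronic energy at PBE0-D3(BJ)/def2-TZVP//B3LYP-D3(BJ)/def2-SVP in the gas phase. The second yields a 23.4 kcal/mol barrier above the reactant at its lowest located minimum, in electronic energy at ωB97X-D/def2-TZVP//B3LYP-D3(BJ)/def2-SVP in the gas phase.

Now the other end of the path: what reaction energy belongs to the loss of sulfur dioxide, level by level, in the same order? The step as a whole comes out with a 17.3 kcal/mol reaction energy between the separate, relaxed molecules of the two sides, in electronic energy at B3LYP-D3(BJ)/def2-SVP in the gas phase. On the same geometries the next entry is a 10.6 kcal/mol reaction energy between the separate, relaxed molecules of the two sides, in electronic energy at B3LYP/def2-SVP//B3LYP-D3(BJ)/def2-SVP in the gas phase. Then comes a 15.7 kcal/mol reaction energy between the separate, relaxed molecules of the two sides, in electronic energy at B3LYP-D3(BJ)/6-31G(d)//B3LYP-D3(BJ)/def2-SVP in the gas phase, and then a 6.2 kcal/mol reaction energy between the separate, relaxed molecules of the two sides, in electronic energy at B3LYP-D3(BJ)/def2-TZVP//B3LYP-D3(BJ)/def2-SVP in the gas phase. The last two entries are a 15.2 kcal/mol reaction energy between the separate, relaxed molecules of the two sides, in electronic energy at PBE0-D3(BJ)/def2-TZVP//B3LYP-D3(BJ)/def2-SVP in the gas phase and a 7.6 kcal/mol reaction energy between the separate, relaxed molecules of the two sides, in electronic energy at ωB97X-D/def2-TZVP//B3LYP-D3(BJ)/def2-SVP in the gas phase.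

How far, then, does each barrier lie from the value at the geometry's own level? Taking the levels in the same order, in electronic energy in the gas phase, the change from B3LYP-D3(BJ)/def2-SVP to B3LYP/def2-SVP//B3LYP-D3(BJ)/def2-SVP moves the barrier, counted from the reactant at its lowest located minimum, by 0.2 kcal/mol: the two values count as about the same.

For the next basis set, in electronic energy in the gas phase, the change from B3LYP-D3(BJ)/def2-SVP to B3LYP-D3(BJ)/6-31G(d)//B3LYP-D3(BJ)/def2-SVP moves the barrier, counted from the reactant at its lowest located minimum, by 0.9 kcal/mol: the two values count as about the same.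

For the third of these levels, in electronic energy in the gas phase, the change from B3LYP-D3(BJ)/def2-SVP to B3LYP-D3(BJ)/def2-TZVP//B3LYP-D3(BJ)/def2-SVP lowers the barrier, counted from the reactant at its lowest located minimum, by 4.9 kcal/mol.

For the fourth, in electronic energy in the gas phase, the change from B3LYP-D3(BJ)/def2-SVP to PBE0-D3(BJ)/def2-TZVP//B3LYP-D3(BJ)/def2-SVP raises the barrier, counted from the reactant at its lowest located minimum, by 1.7 kcal/mol.

For the fifth, in electronic energy in the gas phase, the change from B3LYP-D3(BJ)/def2-SVP to ωB97X-D/def2-TZVP//B3LYP-D3(BJ)/def2-SVP raises the barrier, counted from the reactant at its lowest located minimum, by 4.1 kcal/mol.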